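`COC(=O)[N-:8][N+:2](C)=[CH2:5].COC[C:9]#[CH:6]>>COC[C:9]1=[CH:6][CH2:5][N:2](C)[N:8]1C(=O)OC`

`COC(=O)[N-:8][N+:2](C)=[CH2:5].Fc1ccc([C:9]#[CH:6])cc1>>COC(=O)[N:8]1[N:2](C)[CH2:5][CH:6]=[C:9]1c1ccc(F)cc1`

One class holds both reactions shown: taken from left to right as drawn, either one is a 1,3-dipolar cycloaddition of an azomethine imine to an alkyne.

The methoxymethyl member and the 4-fluorophenyl member share one partner on the left-hand side, the azomethine imine, whose chain links the methylene carbon C5, N2 and N8. N2 carries a methyl group and a formal positive charge and is double-bonded to C5; N8 carries a formal negative charge and a methoxycarbonyl group. The other partner on the left-hand side is in each case a terminal alkyne: C6 bears a hydrogen atom, and C9 bears the group that differs. On the right-hand side of each member stands one neutral molecule with a five-membered ring, made up of N2, C5, C6, C9 and N8. Two bonds form in both reactions: C5-C6 joins the methylene carbon to the alkyne terminus, and N8-C9 closes the ring. C5-N2 is a double bond on the left-hand side and a single bond on the right-hand side; C6-C9 is a triple bond on the left-hand side and a double bond on the right-hand side. Both formal charges are gone. The one group that is changed stands on C9, an atom whose bonds change: on the alkyne carbon on the left-hand side, and on the ring carbon bonded to N8 and C6 on the right-hand side. In the methoxymethyl member, a methylene unit on C9 carries a methoxy oxygen; in the 4-fluorophenyl member, a phenyl ring is attached to C9 through one ring carbon, with fluorine on the ring carbon opposite.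

Lower means further towards the negative; at 1.0 kcal/mol or less apart, two reaction energies are too close to call; what is compared throughout is the electronic reaction energy in the gas phase; the same structures, those optimised at B3LYP-D3(BJ)/def2-SVP, are used at both levels; either member's reaction energy is a difference between the separate, relaxed molecules of the two sides: right-hand side less left-hand side.

The reaction energies at M06-2X/def2-TZVP are -65.1 kcal/mol (the methoxymethyl member) and -61.2 kcal/mol (the 4-fluorophenyl member); the two differ by 3.9 kcal/mol, with the methoxymethyl member the lower.

Taken at ωB97M-V/def2-TZVP, the reaction energy is -68.4 kcal/mol in the methoxymethyl member's case and -65.4 kcal/mol in the 4-fluorophenyl member's; the difference comes to 3.0 kcal/mol, and the lower value belongs to the methoxymethyl member.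

The difference, the 4-fluorophenyl member's reaction energy less the methoxymethyl member's, is itself a reaction energy: that of a formal exchange, the 4-fluorophenyl member's reaction run forwards and the methoxymethyl member's run backwards.

The methoxymethyl member's reaction energy shifts by -3.3 kcal/mol between M06-2X/def2-TZVP and ωB97M-V/def2-TZVP; the 4-fluorophenyl member's shifts by -4.2 kcal/mol; the difference was +3.9 kcal/mol and becomes +3.0 kcal/mol: a change of 0.9 kcal/mol.

For this class the count runs over 263 pairs, which draw on 257 reactions: by size, reaction energies shift by 3.2 kcal/mol in the median and differences change by 0.3 kcal/mol; eight in ten differences change by no more than 0.6 kcal/mol; ranking is possible at M06-2X/def2-TZVP for 212 pairs: at ωB97M-V/def2-TZVP the ranking comes out the same in 202, opposite in none, too close to call in 10; this pair was itself counted for the class.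

For one more pair from the class, the difference at ωB97M-V/def2-TZVP can be put equal to the one at M06-2X/def2-TZVP, a rule that is off by 0.6 kcal/mol or less eight times out of ten; in 202 of the 212 ranked pairs the lower member stays the same; one reaction energy alone shifts by 3.2 kcal/mol in the median, at least double the 0.3 kcal/mol of a difference; the accuracy of either level is not what these counts test.

This pair's own difference changes by 0.9 kcal/mol between the two settings, outside the rule's 0.6 kcal/mol; the methoxymethyl member stays the lower member, at M06-2X/def2-TZVP and at ωB97M-V/def2-TZVP.

How often such an estimate holds was counted on some computed cases of the class; for further cases it may hold less often.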